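An amino group sits on a reacting carbon in each of the two molecules of `C/[CH:2]=[CH:4]/N.N[CH:1]=[O:5]>>C[CH:2]1[C@H:1](N)[O:5][C@H:4]1N`. The class of this step gathers steps that start from two molecules, drawn from a public data set and recomputed at one level, in each of which, as here, a carbon-carbon bond forms, a carbon-oxygen bond forms, a carbon-carbon double bond becomes a single bond and a carbon-oxygen double bond becomes a single bond. The class takes in which changing bonds share an atom and leaves out all else in a structure; in size the members go up to 10 non-hydrogen atoms. The enamine `C/[CH:2]=[CH:4]/N` is drawn trans about its double bond: C2 bears the methyl group and a hydrogen, and C4 bears the amino group and a hydrogen. The amide `N[CH:1]=[O:5]` is formamide: C1 is its carbonyl carbon, bearing the amino group and a hydrogen, and O5 is its carbonyl oxygen. Two bonds form, each joining an atom of one molecule to an atom of the other: C2-C1 forms between the methyl-bearing carbon of the enamine and the carbonyl carbon, and C4-O5 forms between the amino-bearing carbon of the enamine and the carbonyl oxygen. C4-C2 drops to a single bond, and C1-O5 drops to a single bond. At the saddle point the reacting atoms form a ring of four atoms. The product `C[CH:2]1[C@H:1](N)[O:5][C@H:4]1N` is an oxetane, with O5 linking two amino-bearing carbons, C1 and C4, and C2, which keeps its methyl group, linking them on the opposite side of the ring. C1 and C4 are drawn as stereocentres, and C2 is drawn with no configuration. One level throughout, B3LYP-D3(BJ)/def2-SVP, gas phase, geometries and harmonic frequencies included; in this class two molecules meet at the saddle point; each barrier is taken from the separated molecules. At absolute zero the vibrations still hold energy, the zero-point energy; its change up to the saddle point corrects the electronic barrier. A correction of +1.7 kcal/mol leads from this step's barrier of 42.1 kcal/mol in electronic energy to 43.8 kcal/mol with zero-point energy. 181 of this class's steps give a median correction of +1.0 kcal/mol; their middle four fifths span +0.1 kcal/mol to +2.0 kcal/mol; the step told here lies inside that range. On a further step of the class add 1.0 kcal/mol to the electronic barrier and keep a margin of 1.0 kcal/mol: that held in at least four of five counted steps. Checked on this step itself: 43.1 kcal/mol from the rule, 43.8 kcal/mol from the calculation, a distance of 0.7 kcal/mol, inside the margin.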